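The forecaster could see the two drawn reactants, the drawn product, the bonds that change, the level and the medium; it could see no energy, no length and no bond order from the calculation. The whole step reads `O=[N+]([O-])/[CH:8]=[CH:9]/[CH:6]=[CH2:2].COC(=O)[CH:1]=[CH2:5]>>COC(=O)[C@H:1]1[C@H:8]([N+](=O)[O-])[CH:9]=[CH:6][CH2:2][CH2:5]1`. As for the names, partner A is `[CH2:2]=[CH:6]/[CH:9]=[CH:8]/[N+](=O)[O-]`, which bears C2, C6, C8 and C9, and partner B is `[CH2:5]=[CH:1]C(=O)OC`, which bears C1 and C5. In the drawing, the nitro group stands on C8 and the ester group on C1, while C2 and C5 are methylene ends. C2-C5 forms and C8-C1 forms, so a ring of six carbon atoms closes in the product. Inside that ring C6-C9 rises to a double bond. C2-C6 drops to a single bond, C9-C8 drops to a single bond, and C5-C1 drops to a single bond.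

The forecaster reasoned that both molecules carry a group that pulls electron density away from the reacting ends. It expected the electronic match of the two to be poor, and it expected the barrier to be higher than for a diene with a donor group. The forecaster thought that joining two separate molecules in the gas phase would add an entropic cost to the free energy. For the geometry, the forecaster argued that the bond between the two unsubstituted ends would form more readily and should be the shorter one at the saddle point. The bond between the two substituted carbons was expected to remain longer. The forecaster judged that both distances would still stand above their final values, and it concluded that the transition state would be central.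

The optimised saddle point is the exo one, with the ester carbonyl group s-cis to the reacting C5-C1 double bond; its reacting atoms form a ring of six atoms, and it has a single imaginary frequency of 434i cm-1. Between the two methylene ends the geometry shows a C2-C5 distance of 2.11 Å at the transition state. The forecast of 2.15 Å for C2-C5 was 0.04 Å too long, which counts as a hit. Between the nitro-bearing and the ester-bearing carbon the same structure has a C8-C1 distance of 2.44 Å. On this second contact, the forecast of 2.50 Å for C8-C1 was 0.06 Å too long, which counts as a hit.

The next question is what the climb to this structure costs. A convention is needed for that: unless something else is named, an energy here is a free energy (low modes after Grimme, 1 M) at ωB97X-D/def2-TZVP on geometries from B3LYP-D3(BJ)/def2-SVP in the gas phase, and a barrier is counted from the separated molecules. Several functionals were applied to the same geometries, and with the saddle point and the minima on both sides kept as optimised at B3LYP-D3(BJ)/def2-SVP, the barrier in free energy (low modes after Grimme, 1 M) above the separated molecules in the gas phase comes to 22.3 kcal/mol at B3LYP-D3(BJ)/def2-SVP, 26.7 kcal/mol at M06-2X/6-311+G(d,p), 24.7 kcal/mol at M06-2X/6-31G(d), 29.5 kcal/mol at ωB97X-D/6-311+G(d,p) and 31.1 kcal/mol at ωB97X-D/def2-TZVP. The reference value for this text is a barrier of 31.1 kcal/mol in free energy (low modes after Grimme, 1 M) above the separated molecules at ωB97X-D/def2-TZVP//B3LYP-D3(BJ)/def2-SVP in the gas phase. For the height of the climb, the blind forecast of 29.0 kcal/mol for the barrier in free energy (low modes after Grimme, 1 M) above the separated molecules at ωB97X-D/def2-TZVP//B3LYP-D3(BJ)/def2-SVP in the gas phase was 2.1 kcal/mol too low.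

What remains is where on the path the saddle point lies, which is read from the bond orders. A definition comes with them: by bond order is meant the Wiberg bond order in the IAO basis, by charge the IAO charge, at B3LYP-D3(BJ)/def2-SVP. Bond by bond, C2-C5 has made 42% of its change in bond order at the transition state, and C8-C1 has made 25% of its change in bond order. Over the pair, the two forming bonds have made 34% of their change in bond order on average. Regarding the position on the path, the blind forecast that the transition state would be central does not hold: the saddle point is early.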